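How high is the barrier of this step at each level of theory applied to it, and how far does each value lie from the value at the level that supplied the structures?

In `C=C/[CH:3]=[N+:8](/C)[O-:9]`, C3 carries a vinyl group and one hydrogen and is double-bonded to N8. N8 bears a methyl group and O9, with a formal plus charge on N8 and a formal minus charge on O9. In `O=[N+]([O-])[C:4]1=[CH:6]CCC1`, C4 carries the nitro group and C6 carries one hydrogen. These two carbons are double-bonded to each other and belong to a ring of five carbons. The step as drawn is `C=C/[CH:3]=[N+:8](/C)[O-:9].O=[N+]([O-])[C:4]1=[CH:6]CCC1>>C=C[C@@H:3]1[N:8](C)[O:9][C@:4]2([N+](=O)[O-])CCC[C@H:6]12`. The step drawn here, read from left to right, is a 1,3-dipolar cycloaddition of a nitrone to an alkene. The group on the reacting carbon of the ring sits under the dipole's middle atom, and the ring that holds the reacting double bond points away from that atom.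

Two bonds form, C3-C6 and O9-C4. C3-N8 drops to a single bond, and C6-C4 drops to a single bond. At the saddle point the reacting atoms form a ring of five atoms. The saddle point and the minima on both sides were optimised at B3LYP-D3(BJ)/def2-SVP, and five further levels are single points on those structures.

How high does the saddle point stand above the separated molecules at each level? What reaction energy does each level give? And how far does each barrier lie from the barrier at the geometry's own level?

The setting, unless another is named: electronic energy, B3LYP-D3(BJ)/def2-SVP, the gas phase, with a barrier measured from the separated molecules. Starting from the optimised structures, the step has a barrier that comes to 5.3 kcal/mol above the separated molecules, in electronic energy at B3LYP-D3(BJ)/def2-SVP in the gas phase. The first single point gives a barrier that comes to 16.7 kcal/mol above the separated molecules, in electronic energy at B3LYP/def2-SVP//B3LYP-D3(BJ)/def2-SVP in the gas phase. The second, in another basis set, gives a barrier that comes to 6.0 kcal/mol above the separated molecules, in electronic energy at B3LYP-D3(BJ)/6-31G(d)//B3LYP-D3(BJ)/def2-SVP in the gas phase. With the third single point, the step has a barrier that comes to 9.0 kcal/mol above the separated molecules, in electronic energy at M06-2X/6-311+G(d,p)//B3LYP-D3(BJ)/def2-SVP in the gas phase. The fourth yields a barrier that comes to 10.6 kcal/mol above the separated molecules, in electronic energy at PBE0-D3(BJ)/def2-TZVP//B3LYP-D3(BJ)/def2-SVP in the gas phase. The fifth yields a barrier that comes to 6.8 kcal/mol above the separated molecules, in electronic energy at ωB97X-D/def2-SVP//B3LYP-D3(BJ)/def2-SVP in the gas phase.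

Now the reaction energies. Starting again from the geometry's own level, the step has a reaction energy of -28.3 kcal/mol between the separate, relaxed molecules of the two sides, in electronic energy at B3LYP-D3(BJ)/def2-SVP in the gas phase. The first single point then gives a reaction energy of -18.8 kcal/mol between the separate, relaxed molecules of the two sides, in electronic energy at B3LYP/def2-SVP//B3LYP-D3(BJ)/def2-SVP in the gas phase. The second gives a reaction energy of -28.3 kcal/mol between the separate, relaxed molecules of the two sides, in electronic energy at B3LYP-D3(BJ)/6-31G(d)//B3LYP-D3(BJ)/def2-SVP in the gas phase. The third gives a reaction energy of -34.8 kcal/mol between the separate, relaxed molecules of the two sides, in electronic energy at M06-2X/6-311+G(d,p)//B3LYP-D3(BJ)/def2-SVP in the gas phase. The fourth gives a reaction energy of -28.4 kcal/mol between the separate, relaxed molecules of the two sides, in electronic energy at PBE0-D3(BJ)/def2-TZVP//B3LYP-D3(BJ)/def2-SVP in the gas phase. The fifth gives a reaction energy of -36.5 kcal/mol between the separate, relaxed molecules of the two sides, in electronic energy at ωB97X-D/def2-SVP//B3LYP-D3(BJ)/def2-SVP in the gas phase.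

What remains is the distance of each barrier from the barrier at the geometry's own level, taken in the same order. For the first single point, going from B3LYP-D3(BJ)/def2-SVP to B3LYP/def2-SVP//B3LYP-D3(BJ)/def2-SVP, in electronic energy in the gas phase, raises the barrier, counted from the separated molecules, by 11.4 kcal/mol. For the second, going from B3LYP-D3(BJ)/def2-SVP to B3LYP-D3(BJ)/6-31G(d)//B3LYP-D3(BJ)/def2-SVP, in electronic energy in the gas phase, moves the barrier, counted from the separated molecules, by 0.7 kcal/mol: the two values count as about the same. For the third, going from B3LYP-D3(BJ)/def2-SVP to M06-2X/6-311+G(d,p)//B3LYP-D3(BJ)/def2-SVP, in electronic energy in the gas phase, raises the barrier, counted from the separated molecules, by 3.7 kcal/mol. For the fourth, going from B3LYP-D3(BJ)/def2-SVP to PBE0-D3(BJ)/def2-TZVP//B3LYP-D3(BJ)/def2-SVP, in electronic energy in the gas phase, raises the barrier, counted from the separated molecules, by 5.3 kcal/mol. For the fifth, going from B3LYP-D3(BJ)/def2-SVP to ωB97X-D/def2-SVP//B3LYP-D3(BJ)/def2-SVP, in electronic energy in the gas phase, raises the barrier, counted from the separated molecules, by 1.5 kcal/mol.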